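How high is the barrier to turning the amide beside the pyridine ring in this molecule? Here is the drawing: `c1(cc2c(CCCC2=O)n(-c2ccccc2)c1=O)C(=O)Nc1ccc(Oc2ccn[c:6](c2)[NH:2][C:3](=[O:4])[CH2:5]C2CCN(C)CC2)cc1`. A piperidine ring with a methyl on its nitrogen carries the methylene C5, and C5 leads to the carbonyl carbon C3, which holds O4 and N2. N2 holds H2 and C6, a carbon of the pyridine ring, and that ring carries an ether link to a long aromatic tail. The moving part is C3-N2, and the drawing reads the same at both ends of the motion. The motion is a turn around the carbon-nitrogen bond in an N-aryl amide. A blind forecast came first, written from the drawing and the motion alone. Behind the structures and energies stands a neural network potential named OrbMol v2.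

The forecaster took the outset for the usual extended amide, with the pyridine ring lying nearly flat against the amide plane, its ortho carbon-hydrogen bond touching O4 weakly and the ring nitrogen on the H2 side, where the dipoles stayed comfortably opposed. At the top, the forecaster reasoned, the overlap between the electrons on the nitrogen and the carbonyl was lost, a costly step for a plain secondary amide in the gas phase. Here the electron-poor pyridine already shared those electrons, which weakened the amide link at the outset, and in the twisted form they could turn wholly toward the ring and ease the top further. The barrier was therefore judged noticeably lower than for an alkyl amide. At the finish the ring was placed beside C5, whose methylene carried the bulky piperidine, with the contact to O4 lost and the dipoles worse, though the ring could point its unhindered nitrogen edge toward C5 and get by with little twisting. The finish was accordingly judged somewhat above the outset. The C3-N2 bond was thought to give up its double-bond character at the top and to stretch.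

Now the calculation, read in order. Counting starts at the starting form, in gas-phase electronic energy. The calculation found a climb of 8.8 kcal/mol to the saddle point. The path was followed from a single starting conformer. The second minimum sits 2.9 kcal/mol below the first, and that leaves a barrier of 11.7 kcal/mol for the way back.

The shape along the path runs as follows. C6 and H2 trade places: C6 is on the side of O4 at the outset, H2 at the finish. The dihedral angle O4-C3-N2-H2 is about 170° at the outset, 70° at the top and about 15° at the finish, and the torsion O4-C3-N2-C6 runs from about -10° at the outset to -61° at the top and to about 180° at the finish. At the top both groups on N2 lean toward O4, one on each face of the carbonyl plane. The group joined through C5-C3 turns as well, and N2-C6 turns as well on the way. Then the bonds. C3-N2 stands at 1.45 Å at the top, against 1.37 Å at the outset and 1.38 Å at the finish. The total of the bond angles around N2 is 360° at the outset, about 340° at the top and 359° at the finish. C3-C5 is 1.52 Å at the outset, 1.50 Å at the top and 1.52 Å at the finish, and C3-O4 goes from 1.21 Å through 1.20 Å at the top to 1.22 Å.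

Set against the forecast, the numbers read this way. The forecast of 1.45 Å for the axis at the saddle point met the computed value. The guess for the barrier, 15.5 kcal/mol, lay 6.7 kcal/mol too high, and the forecast of 5.0 kcal/mol for the end minus the start lay 7.9 kcal/mol too high. Some limits belong with these figures. The potential imitates ωB97M-V in def2-TZVPD. A further limit concerns the path itself. Only one of the two paths over the top was computed.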